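Read the drawing `CC(C)(C)[C:5](=[CH2:1])[N-:6][N+:4]#[C:9]C>>CC(C)(C)[C:5]1=[N:6][N:4]=[C:9](C)[CH2:1]1` from its two ends: a tert-butyl group sits on C5 and a methyl group on C9, and C1, the other reacting carbon, is an unsubstituted methylene end with two hydrogens. The starting material is an open chain whose backbone runs C1, C5, N6, N4, C9. C1 is double-bonded to C5, and C5 is single-bonded to N6. N6 carries the negative charge and is single-bonded to N4, which carries the positive charge and is triple-bonded to C9. Neither nitrogen bears a hydrogen or any other group. Overall the molecule is neutral, with its two opposite charges on neighbouring atoms. The two ends of the chain join: C9-C1 forms, the one new bond, and nothing breaks as drawn. In the same step C5-C1 drops to a single bond, N6-C5 rises to a double bond and C9-N4 drops to a double bond. The product is an uncharged ring of five atoms, two of them adjacent nitrogens. In it, C1 is a methylene joined to both C5 and C9.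

Of this reaction's class 36 reactions are computed by us and summarised on a card (the numbers of one class's reactions, counted together); each is, as drawn, a 1,5-electrocyclisation of an N-vinyl nitrile imine; they all start from an N-vinyl nitrile imine with methyl on the nitrile carbon and a group on the vinyl carbon that bears nitrogen. Measured from the minimum at the reactant end of the path, every barrier here is an electronic energy at ωB97M-V/def2-TZVP//B3LYP-D3(BJ)/def2-SVP in the gas phase. Eight of ten barriers of the card lie between 12.4 kcal/mol and 15.4 kcal/mol; the median is 14.4 kcal/mol. On its own members, one left out at a time, the card's estimate errs by 0.9 kcal/mol on the mean and stays within two kcal/mol for 86% of them. Estimated from the other members alone, this reaction's barrier is 14.3 kcal/mol. 14.7 kcal/mol is the barrier from this reaction's own calculation. Among the card's barriers this one lies inside the span that holds eight of ten. The estimate came out 0.4 kcal/mol too low, a miss smaller than the card's mean error of 0.9 kcal/mol. At the saddle point, the card has C9-C1 between 2.40 Å and 2.48 Å in eight of ten reactions and estimates 2.42 Å; calculated: 2.39 Å.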